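`Fc1ccc([C:4]2=[C:8](Cl)[C:10](=[O:7])[C:9](=[O:1])[O:5]2)cc1>>[O+:1]#[C-:9].Fc1ccc([C:4](=[O:5])[C:8](Cl)=[C:10]=[O:7])cc1`

`COC(=O)C[C:4]1=[C:8](Cl)[C:10](=[O:7])[C:9](=[O:1])[O:5]1>>COC(=O)C[C:4]([C:8](Cl)=[C:10]=[O:7])=[O:5].[C-:9]#[O+:1]`

Each of the two reactions drawn here, read from left to right, is a loss of carbon monoxide from a furan-2,3-dione to an alpha-oxoketene.

The single change between the two structures is the group on C4: the 4-fluorophenyl member carries there a benzene ring, bound through the ring carbon para to fluorine, and the (methoxycarbonyl)methyl member carries a methylene that bears a methyl ester. The rest of the drawing is common to both. Each reactant is built on a five-membered ring that holds one oxygen atom. Read round that ring, O5 is bound to C4, C4 is double-bonded to C8, which carries chlorine, C8 is joined to C10, which bears the carbonyl oxygen O7, and C10 is joined to C9, which bears the carbonyl oxygen O1 and closes the ring to O5.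

Two bonds break, O5-C9 and C9-C10, and no bond between new partners forms. O5-C4 rises to a double bond, C8-C4 drops to a single bond, C10-C8 rises to a double bond, and O1-C9 rises to a triple bond. The changed group therefore sits on an atom that keeps its three neighbours, O5, C8 and the group itself, while two of its bonds change their drawn order. C4 stands next to O5, one end of a breaking bond, and two bonds from C9. The products are carbon monoxide, made of C9 and O1, and an open-chain alpha-oxoketene in which C4 is a ketone carbon bearing O5 and the group, C8 carries chlorine, and C10 with O7 forms the ketene end.

One set of geometries, from the gas phase, serves both media; electronic energy and the level B3LYP-D3(BJ)/def2-SVP hold for every barrier here; the zero of both barriers is the reactant at its lowest located minimum; two barriers that lie 1.0 kcal/mol or less apart count as too close to call.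

The 4-fluorophenyl member's barrier stands at 35.4 kcal/mol and the (methoxycarbonyl)methyl member's at 29.3 kcal/mol in the gas phase, a gap of 6.1 kcal/mol with the (methoxycarbonyl)methyl member as the lower.

The 4-fluorophenyl member comes to a barrier of 37.0 kcal/mol in a conductor-like polarizable continuum model of toluene, the (methoxycarbonyl)methyl member to one of 30.9 kcal/mol: the (methoxycarbonyl)methyl member has the lower one, by 6.1 kcal/mol.

From the gas phase to the conductor-like model of toluene the 4-fluorophenyl member's barrier moves by +1.6 kcal/mol and the (methoxycarbonyl)methyl member's by +1.6 kcal/mol: taken as the (methoxycarbonyl)methyl member's barrier less the 4-fluorophenyl member's, the gap is -6.1 kcal/mol before the change and after, no move to the tenth.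

Over 345 counted pairs, made of 238 reactions of this class, a single barrier moves by a median of 1.6 kcal/mol, the gap of a pair by a median of 0.2 kcal/mol, signs left aside; eight of ten gaps keep within 0.5 kcal/mol; counted over the 196 pairs whose gap is called in the gas phase: the same order in the conductor-like model of toluene in 185, the other order in none, too close to call in 11; this pair is one of those counted.

For a further pair of this class, the gap in the conductor-like model of toluene is usually found within 0.5 kcal/mol of the gap in the gas phase; the barriers themselves move at least twice as far: 1.6 kcal/mol in the median against 0.2 kcal/mol; what is counted is how the change of medium carries through a pair, not the error of the continuum model.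

Here the gap moves by 0.0 kcal/mol and so lies within the 0.5 kcal/mol that eight of ten keep; the order of the two holds, with the (methoxycarbonyl)methyl member the lower in the gas phase as in the conductor-like model of toluene.

How often such an estimate holds was counted on some computed cases of the class; for further cases it may hold less often.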